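How high is the barrier when a copper boryl complex meets the alkene of an acrylamide? The step in question is this one: `[Cu:5]<-1(<-[C:1]2N(c3c(cc(C)cc3C)C)C=CN2c2c(C)cc(cc2C)C)([B:4]2OC(C(C)(O2)C)(C)C)<-[CH:2](C(=O)Nc2cnc3onc(C)c3c2)=[CH2:3]1>>[Cu:5](<-[C:1]1N(C=CN1c1c(C)cc(C)cc1C)c1c(C)cc(C)cc1C)[C@H:2](C(=O)Nc1cc2c(onc2C)nc1)[CH2:3][B:4]1OC(C)(C(C)(C)O1)C`. What happens here is an insertion of an alkene into a copper-boron bond that leaves copper on the inner carbon. At the start Cu5 bears a dimesityl imidazolylidene carbene. The same metal holds a pinacol boryl group through B4 and, side-on, the alkene C2-C3. C2 carries the amide carbonyl, C3 is the terminal methylene carbon, and the amide nitrogen bears a pyridine ring fused to an isoxazole with a methyl group. Energies and coordinates were computed with the neural network potential OrbMol v2; OrbMol v2 aims to copy ωB97M-V/def2-TZVPD, and a small network taught at that level on like steps corrected geometries and energies alike. In the drawing C3-B4 forms while Cu5-B4 and Cu5-C3 break. In the final drawing Cu5 sits on C2, C3 links C2 to the boron, and C2 has a defined configuration.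

The drawing leaves several matters open. What of the alkene held the opposite way round? The direction of addition was set by the drawing and not found by the calculation, and the direction that puts Cu5 on C3 is not told here. What of the remaining functional groups? No other reactive group of the molecule was tried. Which spin state applies? All three points were computed with paired spins, as a singlet.

Does boron part from copper before the saddle point? Before the step Cu5-B4 is 2.03 Å, at the transition state 2.02 Å. Does C3 let go of the metal early or late? Cu5-C3 moves from 1.98 Å through 1.96 Å at the transition state to 2.84 Å. How far has the alkene opened by the saddle point? C2-C3 comes to 1.46 Å at the saddle point, against 1.40 Å before the step and 1.53 Å after the step. How does the hold on C2 develop? Cu5-C2 passes from 2.09 Å before the step to 2.08 Å at the saddle point and to 1.98 Å after the step. Does the carbene carbon respond to the change on the other side of the metal? Before the step Cu5-C1 is 1.96 Å, at the saddle point 1.92 Å, after the step 1.92 Å. How does the new link between C3 and B4 end up? C3-B4 is 1.56 Å after the step. The saddle-point length of C3-B4 is left out, as the method fixes it less well.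

The energies complete the account. Barriers are counted from the starting minimum, in gas-phase electronic energy. The step takes a climb of 2.9 kcal/mol to the saddle point. One initial conformer lies behind the barrier. The step ends 31.0 kcal/mol below its start. The same energy profile gives 33.9 kcal/mol for the reverse step. One barrier of the step, forward or back, lies near the method's error. The electronic energies hold no zero-point energy.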